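`N1(c2ccc(S(C)(=O)=O)cc2F)CCc2c(ncnc21)[O:3][CH:4]1[CH2:1][CH2:2][N:7]([CH2:6][CH2:5]1)S(C(C)C)(=O)=O`

An isopropylsulfonyl group on N7 and a fused bicyclic heteroaryl unit on O3 sit next to the moving part of `N1(c2ccc(S(C)(=O)=O)cc2F)CCc2c(ncnc21)[O:3][CH:4]1[CH2:1][CH2:2][N:7]([CH2:6][CH2:5]1)S(C(C)C)(=O)=O`. The heteroaryl unit also bears a fluorinated benzene ring carrying a methylsulfonyl group. What happens here is a piperidine ring leaving its chair. The atoms C2-C1-C4-C5-C6-N7 form the moving part, and the ring closes through the bond from N7 to C2. The neural network potential OrbMol v2 provided both geometries and energies. The ring starts as a chair and ends as a twist-boat. In the chair, O3 on C4 is axial. Whether this chair is the lower of the two was not computed.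

The forecaster began from cyclohexane and took its climb out of the chair as the model for this ring. The withdrawing sulfonyl group on N7 left that nitrogen flatter than an ordinary amine nitrogen, and this flattening already resembled part of the distortion on the way out of the chair. The shorter carbon-nitrogen bonds and the reduced torsional stiffness around N7 seemed likely to ease the passage and take a little off both the barrier and the end energy. O3 on C4 began axial, which put mild strain into the start through contacts with the axial hydrogens on C2 and C6, though oxygen is slim. In the twist-boat O3 could settle pseudo-equatorial and release that strain, while during the climb the relief was only partial, so the forecaster let the barrier fall less than the end energy. The isopropyl sulfonyl group and the distant bicyclic aryl unit were taken as spectators that could rotate to stay comfortable. The forecaster therefore settled on a barrier slightly below that of cyclohexane and a twist-boat somewhat nearer the start than in cyclohexane.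

The scale is gas-phase electronic energy, from the first minimum, where nothing else is named. The path climbs over an 8.8 kcal/mol barrier in electronic energy. The barrier belongs to one initial conformer. The forecast of 9.5 kcal/mol for the barrier in electronic energy proved 0.7 kcal/mol too high. The second minimum sits 4.9 kcal/mol above the first in electronic energy. The guess of 4.5 kcal/mol for the end minus the start in electronic energy was 0.4 kcal/mol too low. In free energy at 298 K, the end minus the start is 5.2 kcal/mol. The profile also carries 3.9 kcal/mol in electronic energy for the reverse step and 9.6 kcal/mol as the free energy of activation at 298 K (low modes after Grimme). The sum of the three bond angles at N7 goes from about 350° in the chair to 360° at the top and to about 355° in the twist-boat. The potential aims to copy ωB97M-V/def2-TZVPD. The total pucker of the ring moves from 0.54 Å through 0.56 Å at the top to 0.74 Å. The other chair lies beyond this step and was not calculated.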